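What can anyone know from a drawing alone? The forecaster could see the two structures, the bonds that change, the level and the medium; it could see no number of the calculation. The step as drawn is `C[C:2]#[N+:7][CH2-:4].CS(=O)(=O)[C:1](C)=[CH2:9]>>CS(=O)(=O)[C@:1]1(C)[C:2](C)=[N:7][CH2:4][CH2:9]1`. The step drawn here, read from left to right, is a 1,3-dipolar cycloaddition of a nitrile ylide to an alkene. Partner A is `[CH2-:4][N+:7]#[C:2]C`, which bears C2, C4 and N7, and partner B is `[CH2:9]=[C:1](C)S(C)(=O)=O`, which bears C1 and C9.

Start with what the drawing settles. In partner A, C2 carries a methyl group and is joined to N7, which carries the methylene carbon C4. C4 bears the formal negative charge and N7 the formal positive one. In partner B, C1 carries a methyl group and the methylsulfonyl group, and a double bond joins it to the terminal methylene carbon C9. Two new bonds must form, C2-C1 and C4-C9, and C1-C9 drops to a single bond while C2-N7 drops from a triple to a double bond. The product holds a ring of five atoms.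

The drawing gives no distance and no energy, so those had to be reasoned out. The forecaster reasoned that the filled orbital of partner A would attack the empty orbital of partner B. It expected C4 to be the nucleophilic end of partner A, probably mistakenly, since in a simple nitrile ylide that end is usually the nitrile carbon, here C2. It expected C9 to be the electrophilic end of partner B, since the sulfone group should pull density from the remote end of the double bond. The forecaster concluded that C4-C9 should be fairly short at the transition state, and that C2-C1 should be much longer. The methyl and sulfone groups on C1 should push that distance out further. The forecaster reasoned that the ylide would be highly reactive and that the sulfone group would make the alkene a good partner. The forecaster concluded that this pair would need no great climb from the complex. The forecaster expected an early transition state because the barrier should be low, the closure strongly exothermic and one bond still very long.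

What has to be known at the start is where the atoms stand at the saddle point. The calculation finds C4-C9 measuring 2.49 Å at the transition state. The forecast of 2.15 Å for C4-C9 came out 0.34 Å too short. For the other forming bond, the optimised structure has C2-C1 measuring 2.53 Å. The forecast of 2.55 Å for C2-C1 came out 0.02 Å too long, which counts as a hit. How much closing remains? The finished ring has C2-C1 measuring 1.55 Å at the product end of the path and C4-C9 measuring 1.55 Å.

Distances alone leave open how much bonding exists at those separations, and that needs a definition. Bond orders are Wiberg bond orders in the IAO basis and charges are IAO charges, at B3LYP-D3(BJ)/def2-SVP. The saddle point has C2-C1 with a bond order of 0.17 at the transition state and C4-C9 with a bond order of 0.24. What of the bonds already present? There the calculation has C1-C9 with a bond order of 1.68 and C4-N7 with a bond order of 1.44. Measured against the whole path, C2-C1 has made 14% of its change in bond order, and C4-C9 has made 20% of its change in bond order. On average the two forming bonds stand at 17% of their change in bond order, with a synchronicity of 0.83 at the transition state. The blind forecast that the transition state would be early holds: the saddle point is early.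

Does charge pass between the partners on the way there? Partner A has given up 0.19 e of charge at the transition state, and partner B has taken up 0.19 e of charge at the transition state. At the atoms themselves, the start of the path has -0.31 e on C4 at the reactant end of the path, and the saddle point has -0.26 e on C4 at the transition state. Across the new bond, the start of the path has -0.28 e on C9 at the reactant end of the path, and the saddle point has -0.31 e on C9 at the transition state. Which orbitals lie where? The calculation places the HOMO of partner A at -5.3 eV at B3LYP-D3(BJ)/def2-SVP and the LUMO of partner B at -1.0 eV at B3LYP-D3(BJ)/def2-SVP. On the opposite pairing it places the HOMO of partner B at -7.7 eV at B3LYP-D3(BJ)/def2-SVP and the LUMO of partner A at -0.1 eV at B3LYP-D3(BJ)/def2-SVP. The gap from the HOMO of partner B to the LUMO of partner A at B3LYP-D3(BJ)/def2-SVP, 7.6 eV, is larger than the gap from the HOMO of partner A to the LUMO of partner B at B3LYP-D3(BJ)/def2-SVP, 4.4 eV.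

That leaves the energies, and their convention has to be fixed before any is named: here the level is ωB97M-V/def2-TZVP//B3LYP-D3(BJ)/def2-SVP in the gas phase, energies are told in electronic energy and a barrier is measured from the complex of the two partners, save where something else is named. What does it cost to bring each partner into shape? The first cost is 8.5 kcal/mol of electronic energy to distort partner A into its transition-state shape at B3LYP-D3(BJ)/def2-SVP in the gas phase. The second is 5.0 kcal/mol of electronic energy to distort partner B into its transition-state shape at B3LYP-D3(BJ)/def2-SVP in the gas phase. The contact between the two brings an electronic interaction energy of -22.5 kcal/mol between the two distorted partners at the transition state at B3LYP-D3(BJ)/def2-SVP in the gas phase. The step from end to end has a reaction energy that comes to -73.6 kcal/mol in electronic energy between the minima at the two ends of the path at ωB97M-V/def2-TZVP//B3LYP-D3(BJ)/def2-SVP in the gas phase. How high is the barrier itself, and how much does its value depend on the method? Keeping the structures of the saddle point and of the minima on both sides as B3LYP-D3(BJ)/def2-SVP gave them, the barrier in electronic energy above the complex of the two partners in the gas phase is 1.4 kcal/mol at B3LYP-D3(BJ)/def2-SVP, 2.0 kcal/mol at M06-2X/6-311+G(d,p), 2.3 kcal/mol at ωB97X-D/def2-SVP, 2.9 kcal/mol at ωB97X-D/def2-TZVP and 2.1 kcal/mol at ωB97M-V/def2-TZVP. The blind forecast of 9.0 kcal/mol for the barrier in electronic energy above the complex of the two partners at ωB97M-V/def2-TZVP//B3LYP-D3(BJ)/def2-SVP in the gas phase came out 6.9 kcal/mol too high.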